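Bonds first, and here is the drawing: `CC1CCC[C:1](=[O+:5][O-:4])CCC1>>CC1CCC[C:1]2(CCC1)[O:5][O:4]2`. C1-O4 forms. C1-O5 drops to a single bond. The bond between the two oxygens is drawn single on both sides, and I leave it alone. The step drawn here, read from left to right, is a closure of a carbonyl oxide to a dioxirane.

Now the surroundings. O5 carries the plus charge and O4 the minus charge on the left. On the right, neither charge is drawn. The carbon ring has eight members on both sides of the arrow. A methyl group stands on one ring carbon. That carbon is four bonds from C1 in either direction. The two ring neighbours of C1 are methylene groups. The product adds a ring of three members, and its carbon belongs to both rings.

I fix my terms: bond orders are Wiberg bond orders in the IAO basis and charges are IAO charges, at B3LYP-D3(BJ)/def2-SVP. Then I set my questions. How long is the new bond at the transition state? How far have the two bonds moved there? Where does charge go on the way?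

I take the geometry now. The calculation places C1-O4 at 2.04 Å at the transition state, and I set that beside C1-O4 at 1.40 Å at the product end of the path. Next I read the bonding in the same structure, which has a bond order of 0.36 for C1-O4 at the transition state and a bond order of 1.35 for C1-O5. I put a figure on the progress: C1-O4 has made 9% of its change in bond order. This is an early transition state. The path has a single stage. What kind of stationary point do I have? The structure carries a single imaginary frequency of 459i cm-1.

Charge next, atom by atom. I place C1 with a charge of 0.30 e at the reactant end of the path beside C1 with a charge of 0.43 e at the transition state. For the terminal oxygen, I place O4 with a charge of -0.47 e at the reactant end of the path beside O4 with a charge of -0.45 e at the transition state.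

Now the energy. Unless something else is named, an energy here is an electronic energy with zero-point energy at ωB97M-V/def2-TZVP on geometries from B3LYP-D3(BJ)/def2-SVP in the gas phase and a barrier is counted from the minimum at the reactant end of the path. How high is the climb? The calculation gives a barrier of 23.1 kcal/mol at ωB97M-V/def2-TZVP//B3LYP-D3(BJ)/def2-SVP in the gas phase, in electronic energy with zero-point energy, above the minimum at the reactant end of the path. Where does the step end? It ends with a -20.6 kcal/mol reaction energy at ωB97M-V/def2-TZVP//B3LYP-D3(BJ)/def2-SVP in the gas phase, in electronic energy with zero-point energy, between the minima at the two ends of the path.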